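`CCC/[CH:4]=[S+:6]/[O-:7].C[C:5]#[C:3]Br`

C4-C3 forms and O7-C5 forms: these are the two new bonds this reaction has to make. In the same step, C4-S6 drops to a single bond and C3-C5 drops to a double bond. No bond breaks and no atom leaves, so the product holds every atom of the two starting materials. The whole reaction is written `CCC/[CH:4]=[S+:6]/[O-:7].C[C:5]#[C:3]Br>>CCC[C@@H:4]1[S:6][O:7][C:5](C)=[C:3]1Br`.

One partner is `CCC/[CH:4]=[S+:6]/[O-:7]`. It is a chain of four carbons whose end carbon, C4, is double-bonded to the sulfur S6, and S6 in turn carries the oxygen O7. As drawn, S6 has a formal positive charge and O7 a formal negative charge, and the molecule is neutral overall. C4 bears one hydrogen and the propyl group. Across the C4-S6 double bond, the propyl group stands trans to O7, which puts the hydrogen on the same side as the oxygen.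

The other partner is `C[C:5]#[C:3]Br`, a three-carbon alkyne. C5 of the triple bond bears the methyl group, C3 bears the bromine, and neither carbon has a hydrogen.

The product is `CCC[C@@H:4]1[S:6][O:7][C:5](C)=[C:3]1Br`, a neutral molecule with a five-membered ring. Walking round it, the ring runs from C4 to S6, on to O7, then C5, then C3, and back to C4. That makes one sulfur, one oxygen and three carbons in the ring, with the formal charges gone. The ring's one double bond lies between C5 and C3. The methyl group stays on C5, next to the ring oxygen, and the bromine stays on C3, on the alkene carbon next to C4. C4 keeps its hydrogen and its propyl group and is now a stereocentre, drawn with one defined configuration.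

For this reaction's class there is a card, counted over 39 reactions that we computed ourselves; as drawn, each is a 1,3-dipolar cycloaddition of a sulfine (a thiocarbonyl oxide) to an alkyne, and each has a path that joins its two ends; all of them pair a thiocarbonyl S-oxide with an internal alkyne, and vary in the group trans to the oxygen on the thiocarbonyl S-oxide's hydrogen-bearing carbon and in the group on the triple bond across from the methyl group. Energies are electronic energies at ωB97M-V/def2-TZVP//B3LYP-D3(BJ)/def2-SVP in the gas phase; a barrier counts from the separated molecules. The card's median barrier is 21.2 kcal/mol, and eight of ten of its barriers lie between 17.9 kcal/mol and 24.1 kcal/mol. With each member left out in turn, the median of the others misses its barrier by 2.0 kcal/mol on the mean and comes within two kcal/mol for 49% of them. The card's estimate for this reaction, made without it, comes to 21.3 kcal/mol. The calculation gives a barrier of 19.9 kcal/mol. Against the card's middle eight tenths this barrier lies inside the span. At 1.4 kcal/mol too high, the estimate's miss is smaller than the card's mean error of 2.0 kcal/mol. At the saddle point, C4-C3 measures 2.16 Å to 2.31 Å in eight of ten of the card's reactions, 2.28 Å by the card's estimate and 2.28 Å in the calculation; O7-C5 measures 2.09 Å to 2.28 Å in eight of ten of the card's reactions, 2.20 Å by the card's estimate and 2.21 Å in the calculation. As judged by how far its bonds have changed, the saddle point is early.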